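`C[N:5]=[N+:3]=[N-:4].C[C:8](C)=[CH2:7]>>C[N:5]1[N:3]=[N:4][CH2:7][C:8]1(C)C`

`Fc1cccc([N:5]=[N+:3]=[N-:4])c1.C[C:8](C)=[CH2:7]>>C[C:8]1(C)[N:5](c2cccc(F)c2)[N:3]=[N:4][CH2:7]1`

Each of the two reactions drawn here, read from left to right, is a 1,3-dipolar cycloaddition of an azide to an alkene.

The single change between the two structures is the group on N5: the methyl member carries a methyl group there, and the 3-fluorophenyl member carries a 3-fluorophenyl group. Everything else in the drawing is shared. Each azide is a chain of three nitrogens, with N3 in the middle bearing the formal plus charge, N4 at the end bearing the formal minus charge, and N5 at the other end holding the group. The partner in both members is isobutene, an alkene with a bare methylene end, C7, and a carbon, C8, that bears two methyl groups. Two new bonds form: N5-C8 and N4-C7. C8-C7 drops to a single bond, and N5-N3 drops to a single bond. As drawn, no atom leaves and no bond is broken outright. The changed group stands directly on N5, an atom that takes on a new bond; the fluorine of the 3-fluorophenyl member sits further off, meta to the ring carbon bonded to N5. Each product is a five-membered ring of N5, N3, N4, C7 and C8, with a double bond between N3 and N4, the group on N5 and the two methyl groups on C8.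

The geometries come from B3LYP-D3(BJ)/def2-SVP for both levels; for either member a barrier is the height above the separated molecules; all barriers here are electronic energies in the gas phase; at 1.0 kcal/mol or less a gap counts as too close to call.

The methyl member comes to a barrier of 14.8 kcal/mol at B3LYP-D3(BJ)/def2-SVP, the 3-fluorophenyl member to one of 13.1 kcal/mol: the two lie 1.7 kcal/mol apart, and the 3-fluorophenyl member has the lower barrier.

At ωB97M-V/def2-TZVP, the methyl member has a barrier of 21.1 kcal/mol and the 3-fluorophenyl member one of 19.8 kcal/mol: the two lie 1.3 kcal/mol apart, and the 3-fluorophenyl member has the lower barrier.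

With the change of level the methyl member's barrier moves by +6.3 kcal/mol and the 3-fluorophenyl member's by +6.7 kcal/mol; taken as the 3-fluorophenyl member's barrier less the methyl member's, the gap is -1.7 kcal/mol at B3LYP-D3(BJ)/def2-SVP and -1.3 kcal/mol at ωB97M-V/def2-TZVP, a move of 0.4 kcal/mol.

Taking the counted pairs of the class together, 490 pairs of 505 reactions, the same change of level moves a barrier by 6.2 kcal/mol in the median and a pair's gap by 0.4 kcal/mol, sizes without sign; eight of ten gaps move by 0.8 kcal/mol or less; the order that is called at B3LYP-D3(BJ)/def2-SVP, in 278 pairs, stands at ωB97M-V/def2-TZVP in 240, is turned round in none and is too close to call in 38; the count takes in this pair too.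

As for a further pair of this class, the estimate of the gap at ωB97M-V/def2-TZVP is the gap at B3LYP-D3(BJ)/def2-SVP, to within 0.8 kcal/mol in eight cases of ten; the barriers themselves move at least twice as far: 6.2 kcal/mol in the median against 0.4 kcal/mol; none of these numbers says how accurate either level is.

This pair's own move of the gap, 0.4 kcal/mol, lies within the 0.8 kcal/mol that covers eight cases of ten; the 3-fluorophenyl member has the lower barrier at B3LYP-D3(BJ)/def2-SVP and at ωB97M-V/def2-TZVP alike: the order holds.

How often such an estimate holds was counted on some computed cases of the class; for further cases it may hold less often.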